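What do the drawn structures say before any energy is asked for? In `C#[C:7][CH2:4][C:6](N)=[O:1]` the methylene carbon C4 stands between two groups: on one side the alkyne carbon C7, which carries the terminal ethynyl end, on the other the amide carbon C6, which bears the amino group and the carbonyl oxygen O1. In `C#[C:7][O:1][C:6](N)=[CH2:4]` the ethynyl group sits on oxygen. The whole change is `C#[C:7][CH2:4][C:6](N)=[O:1]>>C#[C:7][O:1][C:6](N)=[CH2:4]`.

Which bonds have to change for that? C4-C7 breaks and O1-C7 forms. C6-C4 rises to a double bond and C6-O1 drops to a single bond. The ethynyl group thus travels from carbon to oxygen across the amide carbon, and C4 is left as a terminal methylene end. At the saddle point the reacting atoms O1, C6, C4 and C7 form a ring of four atoms.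

A sceptic wants to know what a number means before hearing it. The convention comes ahead of the energies: unless something else is named, an energy here is an electronic energy at B3LYP-D3(BJ)/def2-SVP in the gas phase, and a barrier is counted from the minimum at the reactant end of the path. The saddle point and the minima on both sides of it were optimised at B3LYP-D3(BJ)/def2-SVP, and every other level named below is a single point on those structures.

How high is the climb at the level that found the geometries? For the migration the calculation gives a barrier in electronic energy above the minimum at the reactant end of the path at B3LYP-D3(BJ)/def2-SVP in the gas phase that comes to 85.7 kcal/mol. And where does the path end? It gives a reaction energy of 38.6 kcal/mol in electronic energy between the minima at the two ends of the path at B3LYP-D3(BJ)/def2-SVP in the gas phase.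

One barrier at one level is a single reading. How does it stand once the dispersion correction is left off and the basis set is kept? The calculation then gives a barrier in electronic energy above the minimum at the reactant end of the path at B3LYP/def2-SVP//B3LYP-D3(BJ)/def2-SVP in the gas phase that comes to 85.5 kcal/mol. Set against the starting value, going from B3LYP-D3(BJ)/def2-SVP to B3LYP/def2-SVP//B3LYP-D3(BJ)/def2-SVP, in electronic energy in the gas phase, moves the barrier, counted from the minimum at the reactant end of the path, by 0.2 kcal/mol, which counts as about the same. For the two ends of the path the calculation gives a reaction energy of 38.5 kcal/mol in electronic energy between the minima at the two ends of the path at B3LYP/def2-SVP//B3LYP-D3(BJ)/def2-SVP in the gas phase.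

What remains open is the third level, which differs from the first two in both parts of its name. Here the calculation gives a barrier in electronic energy above the minimum at the reactant end of the path at ωB97M-V/def2-TZVP//B3LYP-D3(BJ)/def2-SVP in the gas phase that comes to 87.6 kcal/mol, and for the ends of the path a reaction energy of 39.8 kcal/mol in electronic energy between the minima at the two ends of the path at ωB97M-V/def2-TZVP//B3LYP-D3(BJ)/def2-SVP in the gas phase. Set against the level of the geometries, going from B3LYP-D3(BJ)/def2-SVP to ωB97M-V/def2-TZVP//B3LYP-D3(BJ)/def2-SVP, in electronic energy in the gas phase, raises the barrier, counted from the minimum at the reactant end of the path, by 2.0 kcal/mol.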